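The reaction as drawn is `c1coc([C:1]([CH2:2][CH2:7][CH:4]=[CH2:8])=[CH2:6])n1>>c1coc([C:1](=[CH2:2])[CH2:6][CH2:8][CH:4]=[CH2:7])n1`. On the left, C1 carries an oxazole ring, bound through the ring carbon that stands between the oxygen and the nitrogen, and C1 also holds a double bond to the terminal methylene C6. The remaining substituent on C1 is a chain: C2 and C7 are methylene groups, C4 is a methine carbon, and C8 is the terminal methylene of a second alkene. Reading along the carbons gives C6, C1, C2, C7, C4, C8, a run with a carbon-carbon double bond at each end and the single bond C7-C2 at its middle. This is the arrangement of a Cope rearrangement. The run divides into two three-carbon units, C6, C1, C2 and C8, C4, C7, and the oxazole sits on the middle atom of the former. Of the six carbons, C1 alone bears a group other than hydrogen and the chain itself.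

The ends of the run are C6 and C8, and C8-C6 forms in this step while C7-C2 breaks. C4-C7 rises to a double bond, and C2-C1 rises to a double bond. C8-C4 drops to a single bond, and C1-C6 drops to a single bond. At the transition state the reacting atoms form a ring of six atoms, in a chair. Nothing in the oxazole ring is made or broken, and the ring stays on C1.

On the right, C2 and C7 are the terminal methylene groups, while C6 and C8 are the chain methylene groups. Without its labels the product is `C=CCCC(=C)c1ncco1`, the same compound as the reactant, so only the labels tell the two sides apart.

Each number in a solvent rests on single points at the gas-phase geometries, in electronic energy at B3LYP-D3(BJ)/def2-SVP, and is set against the gas phase; the barrier is counted from the minimum at the reactant end of the path; up to 0.5 kcal/mol counts as about the same. The calculation gives this step a barrier of 26.9 kcal/mol in the gas phase. Acetonitrile raises the barrier by 0.1 kcal/mol in the conductor-like model and lowers it by 1.2 kcal/mol in SMD: the first counts as about the same as in the gas phase. Toluene raises the barrier by 0.1 kcal/mol in the conductor-like model and lowers it by 1.3 kcal/mol in SMD: the first counts as about the same as in the gas phase. Acetonitrile and toluene leave the barrier about where the other does, 0.0 kcal/mol apart, both in the conductor-like model. Charges are IAO charges. The labelled atoms are the six chain carbons C1, C2, C4, C6, C7 and C8 as drawn, and at them C8-C6 forms, C7-C2 breaks, C4-C7 rises to a double bond, C2-C1 rises to a double bond, C8-C4 drops to a single bond and C1-C6 drops to a single bond. At the transition state the labelled atoms bear about as much charge, signs aside, as at the reactant end of the path. Of every 100 steps computed alike whose labelled atoms bear about as much charge, signs aside, at the transition state, acetonitrile in the conductor-like model lowers the barrier in 54, leaves it about the same in 33 and raises it in 13: this step is one of the 33 with about the same barrier; in SMD acetonitrile lowers this step's barrier.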